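How does the reaction `C1CC1[C:7]1=[CH:8][C@@H:6]([SiH3:3])[CH:2]=[CH:5]1>>C1CC1[C:7]1=[CH:5][C@H:2]([SiH3:3])[CH:6]=[CH:8]1` run, bond by bond and in energy, from its reactant end to its product end?

In `[SiH3:3][C@H:6]1[CH:2]=[CH:5][C:7](C2CC2)=[CH:8]1` the silyl group, with silicon labelled Si3, sits on C6, the one saturated carbon of the ring. C6 also carries a hydrogen. Its ring neighbours are C8 and C2, and each of these bears one hydrogen. The cyclopropyl group sits on C7. Counted around the ring, C8 stands between C7 and C6, and C5 stands between C7 and C2. The ring has five members. As drawn, the reactant has its two ring double bonds at C7-C8 and C2-C5. In `[SiH3:3][C@@H:2]1[CH:6]=[CH:8][C:7](C2CC2)=[CH:5]1` the silyl group sits on C2, which has become the saturated carbon, and the cyclopropyl group is still on C7. Reading across the arrow, Si3-C2 forms and Si3-C6 breaks. C6-C8 rises to a double bond and C5-C7 rises to a double bond. C2-C5 drops to a single bond and C7-C8 drops to a single bond.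

The step drawn here, read from left to right, is a [1,5]-sigmatropic shift of a silyl group around a cyclopentadiene ring.

From the structures one would expect silicon to be well suited to this migration. The forecaster reasoned that long, easily stretched bonds to carbon would ease a bridged arrangement, with silicon half bonded to each of the two ring carbons. The forecaster expected empty orbitals at silicon to stabilise that bridge. The forecaster thought the ring would keep the migration terminus close. The forecaster guessed a figure for the electronic barrier from these arguments.

The forecaster reasoned that the cyclopropyl group would occupy the same relative position at both ends of the shift. The forecaster concluded that the two ends would differ only in which ring carbon carries the silyl group. A path between two such equivalent minima should place its transition state midway. The forecaster expected the breaking bond and the forming bond to be stretched to the same length there. Neither bond should change ahead of the other, and the forecaster pictured silicon sliding across in one synchronous motion. The forecaster expected no intermediate, and it reasoned that the shift of the double bonds would be coupled directly to the motion of silicon. No hidden second stage should appear.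

Now the path itself. What follows is electronic energy at B3LYP-D3(BJ)/def2-SVP in the gas phase wherever nothing else is named, with each barrier counted from the minimum at the reactant end of the path. Bond orders are Wiberg bond orders in the IAO basis.

What to look at in the molecule is the distance from Si3 to each of the two ring carbons: 2% into the stretch of the path in which the bonds change, the electronic energy at B3LYP-D3(BJ)/def2-SVP in the gas phase stands at 2.7 kcal/mol above the minimum at the reactant end of the path; Si3-C2 is 2.57 Å long (bond order 0.07), Si3-C6 is 1.94 Å long (0.78).

Where does the transition state lie? The transition state comes at 51% of the stretch of the path in which the bonds change. On its location, the blind forecast that the transition state would be central holds: judged by how far the bond changes have come, the transition state is central.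

How high is that point? The climb comes out as a 14.9 kcal/mol barrier in electronic energy above the minimum at the reactant end of the path at B3LYP-D3(BJ)/def2-SVP in the gas phase. Beside it stands a 13.6 kcal/mol barrier in electronic energy above the minimum at the reactant end of the path at ωB97M-V/def2-TZVP//B3LYP-D3(BJ)/def2-SVP in the gas phase. For the height of the climb, the blind forecast of 14.0 kcal/mol for the barrier in electronic energy above the minimum at the reactant end of the path at B3LYP-D3(BJ)/def2-SVP in the gas phase was 0.9 kcal/mol too low, which counts as a hit.

Next come the two silicon bonds, each taken on its own. For the bond that forms, Si3-C2 is half changed at 50% of the stretch of the path in which the bonds change. For the bond that breaks, Si3-C6 is half changed at 50% of that stretch. Concerning the sequence of these bonds, the blind forecast that the two bonds would change together along the path is left without a verdict here.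

Beyond the transition state the same two distances are the thing to look at once more: 75% into the stretch of the path in which the bonds change, the electronic energy at B3LYP-D3(BJ)/def2-SVP in the gas phase stands at 8.8 kcal/mol above the minimum at the reactant end of the path; Si3-C2 is 1.98 Å long (bond order 0.72), Si3-C6 is 2.39 Å long (0.15).

At 75% of that stretch the path is not yet at its end: the energy there lies 8.2 kcal/mol above the minimum at the product end of the path. The step has a 0.6 kcal/mol reaction energy in electronic energy between the minima at the two ends of the path at B3LYP-D3(BJ)/def2-SVP in the gas phase.

The blind forecast that the path would run in one stage holds: along the path the bonds change in one stage.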